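Start with the groups on and next to the reacting atoms in `C[C:3](=O)[C@:1]1(C)[CH:6]=[CH:2][C:7](c2ccccn2)=[CH:4]1>>C[C:3](=O)[C@H:6]1[C:1](C)=[CH:4][C:7](c2ccccn2)=[CH:2]1`. C1 is the one saturated carbon of the five-membered ring, and it carries a methyl group and an acetyl group, whose carbonyl carbon is C3. Its ring neighbours are C6 and C4, and each of these bears one hydrogen. C6 is double-bonded to C2, which also bears one hydrogen. C4 is double-bonded to C7, and C7 carries a pyridine ring, attached through the carbon next to the pyridine nitrogen. C2 and C7 are joined by a single bond. The reactant `C[C:3](=O)[C@:1]1(C)[CH:6]=[CH:2][C:7](c2ccccn2)=[CH:4]1` is thus a cyclopentadiene with the ring double bonds C6-C2 and C7-C4, and C1 is drawn as a stereocentre.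

As drawn, from left to right, this step is a [1,5]-sigmatropic shift of an acyl group around a cyclopentadiene ring.

Here the acetyl group is the group that shifts, from C1 to its ring neighbour C6, and it stays whole: its methyl group and its carbonyl oxygen take no part in the bond changes. C3-C1 breaks and C3-C6 forms. In the ring, C6-C2 drops to a single bond and C7-C4 drops to a single bond. C1-C4 rises to a double bond and C2-C7 rises to a double bond.

The product `C[C:3](=O)[C@@H:6]1[CH:2]=[C:7](c2ccccn2)[CH:4]=[C:1]1C` is again a cyclopentadiene, now with C6 as its saturated ring carbon and drawn as a stereocentre, bearing the acetyl group and its one hydrogen. C1 now bears the methyl group alone and is part of the new double bond to C4, and the new double bond from C2 ends at C7, which still carries the pyridine ring.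

B3LYP-D3(BJ)/def2-SVP, gas phase, for energies, geometries and harmonic frequencies alike; in this class one molecule passes through the saddle point, and both barriers count from the reactant at its lowest located minimum. Vibrations keep half a quantum each even at absolute zero: the zero-point energy; its change on the way to the saddle point goes into the barrier. The barrier goes from 26.9 kcal/mol in electronic energy to 25.5 kcal/mol with zero-point energy: by -1.4 kcal/mol. Four in five of 145 counted reactions of the class show a correction from -1.5 kcal/mol to -0.8 kcal/mol, median -1.0 kcal/mol. What to try on a further reaction of the class: take off 1.0 kcal/mol, allow a margin of 0.5 kcal/mol; at least four cases in five stayed inside that. Here: 25.9 kcal/mol with the median correction, 25.5 kcal/mol by the calculation: 0.4 kcal/mol apart, inside the margin.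

How often such an estimate holds was counted on some computed cases of the class; for further cases it may hold less often.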